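The forecaster thought at once of a methyl group walking from one ring carbon to its neighbour. The starting ring is `[CH3:1][c:8]1[cH:4]nc(N)[o:9]1`, a five-membered ring with an amino group on the carbon between nitrogen and oxygen. The methyl carbon C1 sits on C8, the ring carbon next to O9. C4, the adjoining ring carbon, carries a hydrogen. In the step written as `Nc1n[cH:4][c:8]([CH3:1])[o:9]1>>NC1=N[C@@H:4]([CH3:1])[C-:8]=[O+:9]1`, C1-C8 breaks and C1-C4 forms. The product `[CH3:1][C@H:4]1[C-:8]=[O+:9]C(N)=N1` is drawn with a formal negative charge on C8 and a formal positive charge on O9, and C4 now holds four single bonds. On the way across, C1, C4 and C8 make up a ring of three atoms.

The forecaster reasoned that the stabilization of the flat starting ring would be given up in the shift. It expected the charged pair at C8 and O9 to sit badly side by side, and it thought that the amino group could offer only slight help. The forecaster argued that a migrating methyl group has no lone pair and no pi system to support the bridged arrangement. The forecaster held that the bridge would be costly because the carbon receiving the methyl group is neither a cation nor a carbene at the start. From all this a very large barrier was expected. The forecaster judged that the product should lie a long way above the starting material, so the transition state should look like the product. It therefore expected the new bond to C4 to be well made at the top, and it expected the old bond to C8 to be the more stretched of the two.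

Now to the geometry of the bridge. At its ends the calculation gives a C1-C8 distance of 1.48 Å at the reactant end of the path and a C1-C4 distance of 1.53 Å at the product end of the path. At the top of the path the calculation finds that C1-C8 at the transition state, 1.91 Å, is longer than C1-C4, 1.85 Å. How much bonding does each contact carry there? For the reading of what comes next, bond orders are Wiberg bond orders in the IAO basis and charges are IAO charges, at B3LYP-D3(BJ)/def2-SVP. The calculation gives a C1-C4 bond order of 0.54 at the transition state and a C1-C8 bond order of 0.47. By the same count, the two forming and breaking bonds have made 55% of their change in bond order on average. On the pair of them, C1-C8 and C1-C4 are about equally far along at the transition state. The calculation also finds that the path has a single stage. The carbon that the methyl group leaves is worth a look for its charge: the calculation gives C8 with a charge of 0.12 e at the reactant end of the path and then C8 with a charge of -0.12 e at the transition state.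

What does the crossing cost? A word on conventions: what follows is electronic energy at ωB97M-V/def2-TZVP on geometries from B3LYP-D3(BJ)/def2-SVP in the gas phase wherever nothing else is named, with each barrier counted from the minimum at the reactant end of the path. The calculation gives a barrier of 72.8 kcal/mol in electronic energy above the minimum at the reactant end of the path at ωB97M-V/def2-TZVP//B3LYP-D3(BJ)/def2-SVP in the gas phase. For the whole step it gives a reaction energy of 52.6 kcal/mol in electronic energy between the minima at the two ends of the path at ωB97M-V/def2-TZVP//B3LYP-D3(BJ)/def2-SVP in the gas phase. Other functionals were tried on the same structure, and on this one geometry the barrier in electronic energy above the minimum at the reactant end of the path in the gas phase comes to 78.2 kcal/mol at B3LYP-D3(BJ)/def2-SVP, 74.0 kcal/mol at M06-2X/def2-TZVP and 72.8 kcal/mol at ωB97M-V/def2-TZVP.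

That leaves the guesses, one at a time. On the height of the climb, the blind forecast of 78.0 kcal/mol for the barrier in electronic energy above the minimum at the reactant end of the path at ωB97M-V/def2-TZVP//B3LYP-D3(BJ)/def2-SVP in the gas phase came out 5.2 kcal/mol too high. On the bond being made, the blind forecast of 1.80 Å for C1-C4 at the transition state came out 0.05 Å too short, which counts as a hit. On the bond being given up, the forecast of 2.05 Å for C1-C8 came out 0.14 Å too long, which counts as a hit. On where the top lies along the path, the blind forecast that the transition state would be late does not hold: this is a central transition state.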